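`C[N:5]1[C:4](=[O:1])[C:2](=O)[C:7](Cl)=[C:6]1c1ccccc1Cl`

Start with the bonds that have to go, N5-C4 and C4-C2, two bonds to one and the same atom, in this reaction: `C[N:5]1[C:4](=[O:1])[C:2](=O)[C:7](Cl)=[C:6]1c1ccccc1Cl>>C/[N:5]=[C:6](\c1ccccc1Cl)[C:7](Cl)=[C:2]=O.[C-:4]#[O+:1]`. The step drawn here, read from left to right, is a loss of carbon monoxide from a pyrrole-2,3-dione to an imidoylketene.

What are you looking at on the left? A five-membered ring of one nitrogen and four carbons, with two carbonyl groups side by side in it and one carbon-carbon double bond. Now put the labels on it. N5 carries a methyl group and is bonded to C4 and C6. C4 is a carbonyl carbon, doubly bonded to O1, and it stands between N5 and C2. C2 is the other carbonyl carbon, with its own oxygen, and it is bonded on to C7. C7 carries a chlorine atom and is doubly bonded to C6. C6 closes the ring back to N5 and carries a benzene ring, which bears a chlorine of its own on the position next to the point of attachment.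

Which atoms leave? C4 and O1, and those two alone. With N5-C4 and C4-C2 broken, they stand apart as carbon monoxide, and the drawing takes C4-O1 from a double bond to a triple bond. What becomes of the rest of the ring? It is now an open chain, and its bonds are redrawn. N5-C6 rises to a double bond, so N5, with its methyl group, is an imine nitrogen. C7-C6 drops to a single bond. C2-C7 rises to a double bond, so C2 with its oxygen and C7 with its chlorine make up the ketene end of the chain.

Count the drawn changes: two bonds break, and no new bond joins atoms that were apart. And what stands at the reacting atoms? A methyl group sits on N5, at one end of N5-C4. C2, at one end of C4-C2, bears its oxygen and has the chlorine-bearing C7 next to it. C6, next to N5, holds the chlorinated benzene ring.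

A bond's progress is the share made of its change in Wiberg bond order from end to end of the path; the energies, electronic, in the gas phase, at B3LYP-D3(BJ)/def2-SVP, count from the minimum at the reactant end of the path. 49.6 kcal/mol is the barrier, +41.9 kcal/mol the reaction energy. The saddle point in numbers: N5-C4 2.16 Å (bond order 0.27) and C4-C2 2.32 Å (bond order 0.20). On the mean the two breaking bonds have come 77% of their way at the saddle point; the 227 steps of its class computed alike show a median of 74%, eight of ten between 71% and 77%: this step lies at the upper edge of that span, within a point of its end. Of these steps the half with a reaction energy of +38.0 kcal/mol or under has its saddle points at a median of 73%, the other half at 76%: in this class the bonds have come less far at the saddle points of the less uphill steps; this step is of the more uphill half. Three classes computed alike, in the order of their median reaction energies, each with that median and with the median of how far the bonds have come at its saddle points: a ring closure of an N-imidoyl nitrile imine to a 4H-1,2,4-triazole, 39 steps: -50.8 kcal/mol, 11%; a transfer of two hydrogens from formic acid to an imine, drawn as one step, 109 steps: -19.2 kcal/mol, 49%; this step's class, 227 steps: +38.0 kcal/mol, 74%. In this step's class the bonds have come within 3 points of the class's median in eight of ten or more of the steps: so much to allow for on a next step of the class; less far the less uphill that next step is. On the same geometries the more reliable ωB97M-V/def2-TZVP gives this step a reaction energy of +33.6 kcal/mol. At ωB97M-V/def2-TZVP the median reaction energy for this step's class would be about +29 kcal/mol in place of +38.0 kcal/mol. At ωB97M-V/def2-TZVP the median reaction energy for the ring closure of an N-imidoyl nitrile imine to a 4H-1,2,4-triazole would be about -59 kcal/mol in place of -50.8 kcal/mol.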